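A: Start with the drawing, `[H]/N=[C:4]1/[NH:1]C=N[CH2:9]1`. It is a five-membered ring. C4 carries an imine group outside the ring. On one side of C4 sits N1, a ring nitrogen with one hydrogen of its own. On the other side sits C9, a methylene carbon that holds H9.

B: And beyond those three atoms?

A: N1 is joined to a ring carbon that is doubly bonded to the second ring nitrogen, and that nitrogen is joined to C9. That closes the ring.

B: What does the step do?

A: H9 changes its place. C9-H9 breaks and N1-H9 forms. The result is `N=[C:4]1[NH2+:1][CH-]N=[CH:9]1`.

B: Then N1 holds two hydrogens and a positive formal charge, and the carbon next to it is drawn with a negative one. A neutral molecule turns into one with two formal charges. C9 keeps one hydrogen and is now doubly bonded to its ring nitrogen, whose bond to the negative carbon drops from double to single.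

A: Yes, as drawn. The saddle point and the minima on both sides were optimised at B3LYP-D3(BJ)/def2-SVP, and each other level is a single point on those structures.

B: So what is open? How high is the barrier at the geometry's own level? What do the other three levels give for it? And by how much does each differ from the first?

A: The convention comes ahead of any energy: unless something else is named, an energy here is an electronic energy at B3LYP-D3(BJ)/def2-SVP in the gas phase, and a barrier is counted from the minimum at the reactant end of the path.

B: Good. The barriers, then, with the two small-basis levels named ahead of the two with the triple-zeta basis.

A: For the transfer of H9, keeping the structures of the saddle point and of the minima on both sides as B3LYP-D3(BJ)/def2-SVP gave them, the barrier in electronic energy above the minimum at the reactant end of the path in the gas phase is 77.8 kcal/mol at B3LYP-D3(BJ)/def2-SVP, 78.3 kcal/mol at B3LYP/def2-SVP, 77.7 kcal/mol at M06-2X/def2-TZVP and 78.5 kcal/mol at ωB97M-V/def2-TZVP.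

B: Now the shifts, in the same order of levels.

A: Without the dispersion term, set against B3LYP-D3(BJ)/def2-SVP, B3LYP/def2-SVP//B3LYP-D3(BJ)/def2-SVP moves the barrier, counted from the minimum at the reactant end of the path, by 0.5 kcal/mol, which counts as about the same, both in electronic energy in the gas phase.

B: The next level?

A: There, set against B3LYP-D3(BJ)/def2-SVP, M06-2X/def2-TZVP//B3LYP-D3(BJ)/def2-SVP moves the barrier, counted from the minimum at the reactant end of the path, by 0.0 kcal/mol, which counts as about the same, both in electronic energy in the gas phase.

B: And the remaining one?

A: For that one, set against B3LYP-D3(BJ)/def2-SVP, ωB97M-V/def2-TZVP//B3LYP-D3(BJ)/def2-SVP moves the barrier, counted from the minimum at the reactant end of the path, by 0.7 kcal/mol, which counts as about the same, both in electronic energy in the gas phase.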